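A blind forecast of this step could see the structures, the bonds that change and the question asked; it could see no number of the calculation. The drawing it worked from is `n1c(nc2ncccc2c1N[c:7]1[cH:6][c:5](CC)ccc1)SC.[CH3:3]>>c12cccnc1nc(nc2N[C:7]1[C@@H:6]([C:5](C=CC=1)CC)[CH3:3])SC`. The change drawn is an addition of a small carbon radical to a ring carbon of a six-membered aromatic ring. In the substrate C6 is the ring carbon between C5, which bears the ethyl group, and C7, which bears the nitrogen joining the ring to the fused pair of six-membered rings. The methyl radical brings C3. In the product C6 carries the methyl group and its hydrogen. C6-C3 forms, and C5-C6 and C7-C6 each drop to a single bond.

The forecaster reasoned that the new carbon-carbon bond would more than repay the lost aromatic ring. The transition state should therefore come early. Only part of the product's stabilisation should then be felt there. The forecaster thought the ethyl group on C5 would give a small stabilisation. The forecaster reasoned that the amino nitrogen on C7 could donate its lone pair, though the fused rings would compete for it. The two neighbours of C6 should add a small penalty for the approaching methyl. The forecaster concluded that these effects would largely cancel, with the barrier near that of an unsubstituted ring or a little below it. The forming C6-C3 bond should stay long at so early a transition state.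

Turning to the calculation, gas-phase electronic energy is meant, measured from the separated molecules. The neural network potential OrbMol v2 gave energies and structures.

For the addition of the methyl radical at C6, the calculation returns a barrier that comes to 6.6 kcal/mol. The blind guess of 8.0 kcal/mol for the barrier turned out 1.4 kcal/mol too high. The step comes with a -18.7 kcal/mol reaction energy between the separate, relaxed molecules of both sides. A single initial conformer underlies the barrier.

The geometry comes next, beginning with the two ring bonds at the attacked carbon. Around C6 the ring holds C5-C6 at 1.39 Å at the start of the path and C7-C6 at 1.39 Å at the path's reactant end. Next stand C5-C6 at 1.42 Å in the transition structure and C7-C6 at 1.41 Å at the transition state. Then come C5-C6 at 1.51 Å at the path's product end and C7-C6 at 1.50 Å at the product end. The new bond appears as C6-C3 at 1.54 Å at the product end of the path. For the saddle point itself, the computed structure shows C6-C3 of length 2.20 Å at the transition state. The guess of 2.28 Å for C6-C3 was 0.08 Å too long. The potential stands in for ωB97M-V/def2-TZVPD. The energy of the separated reactants was raised by four tenths of a kcal/mol, to match DFT on like steps.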